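In `CO[C:5](=[CH2:4])/[CH:7]=[CH:1]/OC(C)=O` a methoxy group sits on C5, next to the methylene end C4, and an acetoxy group sits on C1, at the far end of the carbon chain that runs from C4 through C5 and C7. In `CC(=O)[C:2]#[CH:6]` an acetyl group sits on C2, and C6 bears a hydrogen. The drawn result is `CO[C:5]1=[CH:7][C@H:1](OC(C)=O)[C:2](C(C)=O)=[CH:6][CH2:4]1`. C4 is joined to C6 and C1 to C2, so a ring of six carbons closes. Two bonds form, C4-C6 and C1-C2. C4-C5 drops to a single bond, C7-C1 drops to a single bond, and C5-C7 rises to a double bond. C6-C2 is drawn triple on the left and double on the right. The step drawn here, read from left to right, is a Diels-Alder reaction with an alkyne as the dienophile. Turning an acyl group about its bond to the alkyne carbon can give more than one saddle point, and only one of them is given here, so its barrier is not shown to be the lowest; in a check of twelve reactions of ester and ketone alkynes (b3lyp-d3bj with def2-svp, three starts each, one group turned) two or three were found, the next about as high as the lowest on ten.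

What has to be known next? How high does the saddle point stand above the two molecules, how much energy lies between the two sides, and how far do these numbers depend on the level chosen? At the saddle point the reacting atoms form a ring of six atoms. That saddle point and the minima on both sides were optimised at B3LYP-D3(BJ)/def2-SVP, and every other level named below is a single point on those geometries. Here the level is B3LYP-D3(BJ)/def2-SVP in the gas phase, energies are told in electronic energy and a barrier is measured from the separated molecules, save where something else is named.

Begin with the height of the pass: the calculation gives a barrier of 7.5 kcal/mol in electronic energy above the separated molecules at B3LYP-D3(BJ)/def2-SVP in the gas phase. And the two ends of the step? Between them lies a reaction energy of -70.8 kcal/mol in electronic energy between the separate, relaxed molecules of the two sides at B3LYP-D3(BJ)/def2-SVP in the gas phase.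

Does either number keep its value under another level? The first test is PBE0-D3(BJ)/def2-TZVP. The single point there yields a barrier of 10.2 kcal/mol in electronic energy above the separated molecules at PBE0-D3(BJ)/def2-TZVP//B3LYP-D3(BJ)/def2-SVP in the gas phase. How large is the shift for this saddle point? In electronic energy in the gas phase, the change from B3LYP-D3(BJ)/def2-SVP to PBE0-D3(BJ)/def2-TZVP//B3LYP-D3(BJ)/def2-SVP raises the barrier, counted from the separated molecules, by 2.7 kcal/mol. The two ends of the step now stand apart by a reaction energy of -73.7 kcal/mol in electronic energy between the separate, relaxed molecules of the two sides at PBE0-D3(BJ)/def2-TZVP//B3LYP-D3(BJ)/def2-SVP in the gas phase.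

One name remains to be tested, ωB97X-D/6-311+G(d,p). For the pass, the computed value is a barrier of 15.7 kcal/mol in electronic energy above the separated molecules at ωB97X-D/6-311+G(d,p)//B3LYP-D3(BJ)/def2-SVP in the gas phase. What about the two ends? Here the calculation has a reaction energy of -70.2 kcal/mol in electronic energy between the separate, relaxed molecules of the two sides at ωB97X-D/6-311+G(d,p)//B3LYP-D3(BJ)/def2-SVP in the gas phase. And the shift of the barrier against the level of the geometries? In electronic energy in the gas phase, the change from B3LYP-D3(BJ)/def2-SVP to ωB97X-D/6-311+G(d,p)//B3LYP-D3(BJ)/def2-SVP raises the barrier, counted from the separated molecules, by 8.2 kcal/mol.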